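Look at the left side of `COc1ccc([C:9]2=[CH:4][C:6](=O)[C@@H:8]2C)cc1>>COc1ccc(/[C:9]([CH:4]=[C:6]=O)=[CH:8]\C)cc1`. The ring is four-membered: C9, C4, C6 and C8. C9 carries the methoxyphenyl group, and C4, its double-bond partner, carries one hydrogen. C6 is the carbonyl carbon. C8 is the one saturated ring carbon, with a methyl group and a hydrogen, and it stands between C6 and C9.

The step drawn here, read from left to right, is an electrocyclic ring opening of a cyclobutenone to a vinylketene.

Comparing the two sides, C6-C8 breaks. C6-C4 rises to a double bond, C9-C8 rises to a double bond, and C4-C9 drops to a single bond. So the ring opens into a chain: C9 stays joined to both C4 and C8, and C6 keeps its oxygen.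

Three things stay open for anyone reading this drawing. How far does C6-C8 stretch on the way to the top of the climb? Where do the other three bonds stand by then? And do the two carbons that part company trade charge along the way?

Bond orders are Wiberg bond orders in the IAO basis and charges are IAO charges, at B3LYP-D3(BJ)/def2-SVP. The path runs from a C6-C8 distance of 1.57 Å at the reactant end of the path to a C6-C8 distance of 2.11 Å at the transition state. The breaking bond shows a C6-C8 bond order of 0.42, and C6-C8 has made 57% of its change in bond order. Around the ring, the saddle point has a C6-C4 bond order of 1.37, a C9-C8 bond order of 1.29 and a C4-C9 bond order of 1.32. The saddle point is central, and along the path the bonds change in one stage.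

Now the charges on the two parting carbons. The path shows C8 with a charge of -0.15 e at the reactant end of the path, then C8 with a charge of -0.21 e at the transition state. Across the bond it shows C6 with a charge of 0.37 e at the reactant end of the path, then C6 with a charge of 0.38 e at the transition state.

How high is the climb, and where does the step end? The level is ωB97M-V/def2-TZVP//B3LYP-D3(BJ)/def2-SVP in the gas phase and the energies are given in free energy (low modes after Grimme, 1 atm), unless something else is named; a barrier is counted from the reactant at its lowest located minimum. Opening this ring takes a 26.3 kcal/mol barrier in free energy (low modes after Grimme, 1 atm) above the reactant at its lowest located minimum at ωB97M-V/def2-TZVP//B3LYP-D3(BJ)/def2-SVP in the gas phase. The open chain comes in with a 1.3 kcal/mol reaction energy in free energy (low modes after Grimme, 1 atm) between the reactant and the product, each at its lowest located minimum at ωB97M-V/def2-TZVP//B3LYP-D3(BJ)/def2-SVP in the gas phase.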